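Let us put both pairs on the board and read what is drawn. The dienophile is the same in both, `C/[CH:1]=[CH:8]/C#N`: C1 carries a methyl group, C8 carries a cyano group, and a double bond joins C1 and C8. The diene changes, and only in one group. In the diene `[CH2:4]=[CH:7]/[CH:5]=[CH:2]/C#N` the terminal carbon C2 carries a cyano group; in the diene `[CH2:4]=[CH:7]/[CH:5]=[CH:2]/OC` the same carbon carries a methoxy group, bound through its oxygen. The chain runs C2, C5, C7, C4 in both, and C4 is a methylene end. We connect the ends: C4-C1 forms, C2-C8 forms, C7-C5 rises to a double bond, and C4-C7, C5-C2 and C1-C8 drop to single bonds. We see that the varied group sits on an atom that gains a bond, C2, and its new partner C8 holds the cyano group of the dienophile.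

The forecaster reasoned that the cyano member would pair two electron-poor partners. It thought that a large gap between their frontier orbitals would leave the cycloaddition sluggish. The oxygen of the methoxy member should raise the occupied frontier orbital of the diene and, the forecaster mistakenly thought, should push density toward C2, though the end that the oxygen enriches is C4. On that premise the forecaster pictured a donor-acceptor match there, with the most electron-rich end of the diene meeting the most electron-poor carbon of the dienophile, but those are really C4 and C1, not C2 and C8. The forecaster concluded that the methoxy member would have the lower barrier and guessed a size for the gap.

What follows is electronic energy at ωB97M-V/def2-TZVP on geometries from B3LYP-D3(BJ)/def2-SVP in the gas phase wherever nothing else is named, with each barrier counted from the separated molecules. The blind forecast that the methoxy member would have the lower barrier holds: the barrier in electronic energy above the separated molecules at ωB97M-V/def2-TZVP//B3LYP-D3(BJ)/def2-SVP in the gas phase for the cyano member, 22.9 kcal/mol, is higher than that for the methoxy member, 19.9 kcal/mol. Going from the methoxy group to the cyano group on C2, the barrier in electronic energy above the separated molecules at ωB97M-V/def2-TZVP//B3LYP-D3(BJ)/def2-SVP in the gas phase of the cyano member lies 3.0 kcal/mol above that of the methoxy member. On the size of that gap, the blind forecast of 4.0 kcal/mol for the gap by which the methoxy member would lie below the other, both barriers taken in electronic energy above the separated molecules at ωB97M-V/def2-TZVP//B3LYP-D3(BJ)/def2-SVP in the gas phase, came out 1.0 kcal/mol too large, which counts as a hit. For the same pair, the barrier in electronic energy above the separated molecules at B3LYP-D3(BJ)/def2-SVP in the gas phase for the methoxy member, 13.3 kcal/mol, is lower than that for the cyano member, 16.8 kcal/mol.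

Now we walk over to the two transition states. In both members the reacting atoms form a ring of six atoms, in the endo shape. The varied group stands on C2. The bond to ask about next is C2-C8, the one that C2 itself makes. C2-C8 at the transition state of the methoxy member, 2.47 Å, is longer than that bond at the transition state of the cyano member, 2.39 Å. We move to the other end of the diene, where C4 meets C1 with its methyl group. C4-C1 at the transition state of the cyano member, 2.10 Å, is longer than that bond at the transition state of the methoxy member, 2.04 Å. Now we take one structure at a time and set its two new bonds side by side. In the methoxy member, C2-C8 at the transition state of the methoxy member, 2.47 Å, is longer than C4-C1, 2.04 Å. Inside the cyano member, C4-C1 at the transition state of the cyano member, 2.10 Å, is shorter than C2-C8, 2.39 Å.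

To speak of progress we need bond orders, and the bond orders are of Wiberg's kind, in the IAO basis, at B3LYP-D3(BJ)/def2-SVP. At the transition state of the methoxy member, C2-C8 is less advanced than C4-C1. The two members are about the same in the share of its change in bond order that C4-C1 has made and the share of its change in bond order that C2-C8 has made, all at the transition state. Along the path as a whole, the transition state is early in both members.

Then we follow the step to its end, a ring of six atoms with C7-C5 as its double bond. The reaction energy in electronic energy between the separate, relaxed molecules of the two sides at ωB97M-V/def2-TZVP//B3LYP-D3(BJ)/def2-SVP in the gas phase for the methoxy member, -40.0 kcal/mol, and that for the cyano member, -40.1 kcal/mol, are about the same.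

And the C2-C8 distance at the transition state: how does it go with the barrier?

In this pair the lower barrier in electronic energy above the separated molecules at ωB97M-V/def2-TZVP//B3LYP-D3(BJ)/def2-SVP in the gas phase goes with the longer C2-C8 distance at the transition state.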